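`CO[c:4]1[cH:2][cH:3]o[cH:6]1.COC(=O)[CH:7]=[O:8]`

One position changes in this series: the group on C7, the carbonyl carbon of the aldehyde partner. Six groups are tried there: methoxycarbonyl, methoxymethyl, methyl, cyclopropyl, ethyl and trifluoromethyl. The other partner stays the same throughout: the furan `CO[c:4]1[cH:2][cH:3]o[cH:6]1`, with a methoxy group on C4.

What do all six reactions share? The methoxycarbonyl case can stand for them: `CO[c:4]1[cH:2][cH:3]o[cH:6]1.COC(=O)[CH:7]=[O:8]>>COC(=O)[C@@H:7]1[C@@H:3]2O[C@@H:6]([C:4](OC)=[CH:2]2)[O:8]1`. Two bonds form, C3-C7 and C6-O8. They join the two ring carbons next to the furan oxygen to the carbonyl carbon and the carbonyl oxygen of the partner. In the drawn product, C2-C4 rises to a double bond and C7-O8 drops to a single bond, and the furan oxygen remains as a bridge between C3 and C6. C3, C2, C4, C6, O8 and C7 make up the ring of six atoms that the reacting atoms form at the transition state.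

Where does the variation sit? It sits directly on a reacting atom: each group is bonded to C7, and C7 is one end of the new bond C3-C7. In every member the atom bonded to C7 is a carbon, and the members differ in what that carbon carries. In the methyl, ethyl and cyclopropyl members the group holds only carbon and hydrogen, and the cyclopropyl group brings a three-membered ring. In the methoxymethyl member an oxygen stands on the carbon next to C7. In the methoxycarbonyl member that carbon is itself a carbonyl carbon, and it also bears the methoxy oxygen. In the trifluoromethyl member it bears three fluorine atoms.

Two things are open. How high is the barrier for each group, and which other quantity changes from member to member along with it?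

Energies come in now. Energies are given in electronic energy at ωB97M-V/def2-TZVP//B3LYP-D3(BJ)/def2-SVP in the gas phase, unless something else is named, and a barrier is counted from the separated molecules. The members are compared by their exo transition states, and the endo ones are left out.

The reaction energy is the first quantity to ask about. Where does each group place the product relative to the separated molecules? For the six reactions the calculation finds, in rising order of the reaction energy in electronic energy between the separate, relaxed molecules of the two sides at ωB97M-V/def2-TZVP//B3LYP-D3(BJ)/def2-SVP in the gas phase: the trifluoromethyl member, -12.0 kcal/mol; the methoxycarbonyl member, -9.2 kcal/mol; the methoxymethyl member, -7.1 kcal/mol; the methyl member, -3.6 kcal/mol, and the ethyl member, -3.3 kcal/mol, about the same; the cyclopropyl member, -0.8 kcal/mol.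

Can a line be drawn through these values and the barriers? Across the series the barrier in electronic energy above the separated molecules at ωB97M-V/def2-TZVP//B3LYP-D3(BJ)/def2-SVP in the gas phase goes up as the reaction energy in electronic energy between the separate, relaxed molecules of the two sides at ωB97M-V/def2-TZVP//B3LYP-D3(BJ)/def2-SVP in the gas phase goes up. A line through the 6 members gives the barrier in electronic energy above the separated molecules at ωB97M-V/def2-TZVP//B3LYP-D3(BJ)/def2-SVP in the gas phase a slope of 1.2 kcal/mol per kcal/mol against the reaction energy in electronic energy between the separate, relaxed molecules of the two sides at ωB97M-V/def2-TZVP//B3LYP-D3(BJ)/def2-SVP in the gas phase, with r squared 0.94 and a scatter of 1.2 kcal/mol.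

How does such a line do for a member it has never seen? The trifluoromethyl member makes the test. A line against the reaction energy in electronic energy between the separate, relaxed molecules of the two sides at ωB97M-V/def2-TZVP//B3LYP-D3(BJ)/def2-SVP in the gas phase that was fitted without the trifluoromethyl member puts the barrier in electronic energy above the separated molecules at ωB97M-V/def2-TZVP//B3LYP-D3(BJ)/def2-SVP in the gas phase of that member at 15.2 kcal/mol, which came out 0.4 kcal/mol too low.

Now the barriers themselves. The lowest barrier in electronic energy above the separated molecules at ωB97M-V/def2-TZVP//B3LYP-D3(BJ)/def2-SVP in the gas phase in the series is 15.6 kcal/mol, for the trifluoromethyl member. Among the two members with oxygen in the group, the barrier in electronic energy above the separated molecules at ωB97M-V/def2-TZVP//B3LYP-D3(BJ)/def2-SVP in the gas phase for the methoxymethyl member, 23.0 kcal/mol, is higher than that for the methoxycarbonyl member, 17.1 kcal/mol. The three groups of carbon and hydrogen remain. For the methyl group the calculation gives a 26.3 kcal/mol barrier in electronic energy above the separated molecules at ωB97M-V/def2-TZVP//B3LYP-D3(BJ)/def2-SVP in the gas phase for the methyl member. The barrier in electronic energy above the separated molecules at ωB97M-V/def2-TZVP//B3LYP-D3(BJ)/def2-SVP in the gas phase for the cyclopropyl member, 28.0 kcal/mol, and that for the ethyl member, 27.1 kcal/mol, are about the same. Across all six, the computed values span a range of 12.4 kcal/mol between the lowest and the highest value of the barrier in electronic energy above the separated molecules at ωB97M-V/def2-TZVP//B3LYP-D3(BJ)/def2-SVP in the gas phase in the series.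

Does the reaction energy go along with the barrier in each pair of members?

Among the six members, in every pair that differs in both, the lower barrier in electronic energy above the separated molecules at ωB97M-V/def2-TZVP//B3LYP-D3(BJ)/def2-SVP in the gas phase goes with the lower reaction energy between the separate, relaxed molecules of the two sides.

The next place to look is C7, the carbon that carries the group. Charges are IAO charges and bond orders are Wiberg bond orders in the IAO basis, at B3LYP-D3(BJ)/def2-SVP. On that atom, the optimised structures stand in rising order of the charge on C7 at the transition state: the methoxycarbonyl member, 0.07 e, and the trifluoromethyl member, 0.08 e, about the same; the methoxymethyl member, 0.11 e, and the cyclopropyl member, 0.13 e, and the ethyl member, 0.13 e, and the methyl member, 0.13 e, about the same.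

Does the charge on C7 go along with the barrier?

Among the six members, in every pair that differs in both, the lower barrier in electronic energy above the separated molecules at ωB97M-V/def2-TZVP//B3LYP-D3(BJ)/def2-SVP in the gas phase goes with the less positive charge on C7 at the transition state; in five further pairs the barrier differs though that charge does not.

The two new bonds come next. How far has each of them come at the transition state? The transition state is central in all six members. The methoxymethyl member has 1.84 Å for C3-C7 and 2.06 Å for C6-O8 at the transition state of the methoxymethyl member. At the transition state of the methoxymethyl member, C6-O8 is less advanced than C3-C7. The trifluoromethyl member comes with 1.86 Å for C3-C7 and 2.08 Å for C6-O8 at the transition state of the trifluoromethyl member. C3-C7 is further along than C6-O8 at the transition state of the trifluoromethyl member.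

For the carbon-oxygen bond alone, the remaining members have C6-O8 at 1.98 Å at the transition state of the methoxycarbonyl member and C6-O8 at 2.03 Å at the transition state of the methyl member. Next come C6-O8 at 2.01 Å at the transition state of the cyclopropyl member and C6-O8 at 2.02 Å at the transition state of the ethyl member.

Does the C6-O8 distance at the transition state go along with the barrier?

Among the six members, in six of the nine pairs that differ in both, the lower barrier in electronic energy above the separated molecules at ωB97M-V/def2-TZVP//B3LYP-D3(BJ)/def2-SVP in the gas phase goes with the longer C6-O8 distance at the transition state, in the other three with the shorter: the two do not go one way together; in four further pairs the barrier differs though that distance does not.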